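Question: for the rearrangement of `C[C:6]1=[C:2](O)C[O:9][C:3]1=O` to `CC(=C=O)C1(O)CO1`, how does the calculated barrier move when the level of theory is changed?

Two bonds carry the change in connectivity. C2-O9 forms and C3-O9 breaks. The labelled reaction is `C[C:6]1=[C:2](O)C[O:9][C:3]1=O>>C[C:6](=[C:3]=O)[C:2]1(O)C[O:9]1`. In the reactant `C[C:6]1=[C:2](O)C[O:9][C:3]1=O`, O9 is the ring oxygen of a five-membered lactone: it is bonded to the carbonyl carbon C3 and to a methylene carbon, and that methylene carbon is bonded to C2, which bears the hydroxyl group. C6 bears the methyl group and links C2 with C3. When O9 leaves C3 and attaches itself to C2, the lactone opens and a three-membered ring of C2, the methylene carbon and O9 closes. Along with this, C2-C6 drops to a single bond, and C3-C6 rises to a double bond, so C3 ends as the central carbon of a ketene unit in `C[C:6](=[C:3]=O)[C:2]1(O)C[O:9]1`. At the saddle point the reacting atoms C2, C6, C3 and O9 form a ring of four atoms.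

The saddle point and the minima on both sides of it were optimised at B3LYP-D3(BJ)/def2-SVP; every other level is a single point on those geometries. As for the convention, barriers are counted from the minimum at the reactant end of the path; unless something else is named they are given in electronic energy, in the gas phase, at B3LYP-D3(BJ)/def2-SVP.

What is open? Which way does the barrier move on going to each of the other two levels, and by how much? How high is it at each level?

The shifts come before the barriers. For the one level, set against B3LYP-D3(BJ)/def2-SVP, M06-2X/def2-TZVP//B3LYP-D3(BJ)/def2-SVP raises the barrier, counted from the minimum at the reactant end of the path, by 4.5 kcal/mol, both in electronic energy in the gas phase. For the other, set against B3LYP-D3(BJ)/def2-SVP, ωB97M-V/def2-TZVP//B3LYP-D3(BJ)/def2-SVP raises the barrier, counted from the minimum at the reactant end of the path, by 1.3 kcal/mol, both in electronic energy in the gas phase.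

Now the barriers themselves, in the same order of levels: on the geometries optimised at B3LYP-D3(BJ)/def2-SVP, the saddle point's and those of the minima on both sides, the barrier in electronic energy above the minimum at the reactant end of the path in the gas phase comes to 67.8 kcal/mol at B3LYP-D3(BJ)/def2-SVP, 72.3 kcal/mol at M06-2X/def2-TZVP and 69.1 kcal/mol at ωB97M-V/def2-TZVP.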